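In `CN(C)C(=O)[C:4](=[CH2:5])[CH2:3][S@@:7](C)=[O:9]>>CN(C)C(=O)[C:4]([CH2:5][O:9][S:7]C)=[CH2:3]`, the groups at the reacting atoms can be read off directly: C4 carries a dimethylamide group through its carbonyl carbon, and S7 carries a methyl group. As drawn, from left to right, this step is a [2,3]-sigmatropic rearrangement of an allylic sulfoxide or selenoxide (the Mislow-Evans type).

The reactant `[CH2:5]=[C:4]([CH2:3][S@@:7](C)=[O:9])C(=O)N(C)C` is an acrylamide. Its alkene carbon C4 bears, besides the amide carbonyl, the methylene C3, which is bonded to S7, and the alkene ends in the unsubstituted methylene C5. S7 is drawn with a double bond to O9 and with a defined configuration. The product `[CH2:3]=[C:4]([CH2:5][O:9][S:7]C)C(=O)N(C)C` is an allylic sulfenate ester, with a chain running from C5 through O9 to S7. S7 is bonded there only to O9 and its methyl group, and it carries no configuration as drawn. C5-O9 forms and C3-S7 breaks. In the same step C4-C3 rises to a double bond, C5-C4 drops to a single bond, and S7-O9 drops to a single bond. At the saddle point the reacting atoms C3, C4, C5, O9 and S7 form a ring of five atoms.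

One level serves throughout, B3LYP-D3(BJ)/def2-SVP, and the energies are electronic; the geometries are those optimised in the gas phase, and a solvent model enters by single-point energies on them; each barrier stands above the reactant at its lowest located minimum. For this step a barrier of 15.0 kcal/mol in the gas phase stands beside one of 17.0 kcal/mol in a conductor-like polarizable continuum model of acetonitrile, a shift of +2.0 kcal/mol with the change of medium. Across the 157 steps counted in this class, the same change of medium shifts the barrier by +2.8 kcal/mol in the median, and by +1.9 kcal/mol to +3.4 kcal/mol in eight of ten; this step, itself counted, lies within that span. Where a further step of this class comes in, the barrier in the gas phase plus 2.8 kcal/mol serves as the estimate of the one in the conductor-like model of acetonitrile, plus or minus 0.9 kcal/mol (so far does the span reach from its median); the margin speaks of the shift alone and leaves open whether the continuum model is right. Taking this step as the case, 15.0 kcal/mol plus 2.8 kcal/mol is 17.8 kcal/mol; the barrier computed in the conductor-like model of acetonitrile is 17.0 kcal/mol, a distance of 0.8 kcal/mol, inside the margin; without the 2.8 kcal/mol of the rule the gap is 2.0 kcal/mol. B3LYP-D3(BJ)/def2-SVP puts this step's gas-phase barrier too low: on the same geometries ωB97M-V/def2-TZVP gives 26.6 kcal/mol.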